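One bond has to be made and one broken in `CC(C)O/[CH:7]=[CH:4]/[O:2][CH2:9][CH:1]=[CH2:3]>>CC(C)O[C@@H:7]([CH2:3][CH:1]=[CH2:9])[CH:4]=[O:2]`: C7-C3 forms and O2-C9 breaks. The reactant is an allyl vinyl ether with an isopropoxy group on the vinyl end: C7 carries that group and is doubly bonded to C4, C4 is bound to the ether oxygen O2, O2 is bound to the methylene carbon C9, and C9 is joined to C1, which is doubly bonded to the terminal methylene carbon C3. Read along that chain, the atoms run C7, C4, O2, C9, C1, C3, and the two atoms that must meet, C7 and C3, stand at its two ends. The bond that must go, O2-C9, is the middle one of the five bonds in the chain. With O2-C9 gone, O2 is bound to C4 alone, and C4-O2 rises to a double bond: this is the aldehyde group of the product. C7-C4 drops to a single bond, and C7 now bears a hydrogen, the isopropoxy group, C4 and C3; it is the stereocentre of the product as drawn. At the other end of the chain, C1-C3 drops to a single bond and C9-C1 rises to a double bond. So C9, the carbon that held the oxygen, is the terminal alkene carbon of the product, and C3, the terminal carbon of the reactant, is the methylene carbon bound to C7. The isopropyl group takes no part in these changes. In the calculation, the six reacting atoms form a ring at the saddle point, and that ring is a chair. How high is the barrier to this reorganisation?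

Each number in a solvent rests on single points at the gas-phase geometries, in electronic energy at B3LYP-D3(BJ)/def2-SVP, and is set against the gas phase; the barrier is counted from the minimum at the reactant end of the path; up to 0.5 kcal/mol counts as about the same. The calculation finds a barrier of 22.2 kcal/mol in the gas phase. With the conductor-like model, acetonitrile lowers the barrier by 1.0 kcal/mol; toluene lowers it by 0.6 kcal/mol. With SMD, acetonitrile lowers the barrier by 1.1 kcal/mol; toluene lowers it by 0.8 kcal/mol. The conductor-like model and SMD lie within 0.5 kcal/mol of each other in the barrier, for each solvent. The charges are IAO charges. The labelled atoms are the vinyl carbons C7 and C4, the ether oxygen O2, the methylene carbon C9, and the alkene carbons C1 and C3; at them C7-C3 forms, O2-C9 breaks, C4-O2 and C9-C1 each rise to a double bond, and C7-C4 and C1-C3 each drop to a single bond. At the transition state the labelled atoms bear 0.22 e more charge, signs aside, than at the reactant end of the path. Of every 100 steps computed alike whose labelled atoms bear over 0.10 e more charge, signs aside, at the transition state, acetonitrile in the conductor-like model lowers the barrier in 64, leaves it about the same in 20 and raises it in 16: this step is one of the 64 with the lower barrier; in SMD acetonitrile lowers this step's barrier.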